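The bonds to make and break can be read straight off the reaction on our board: `[H]/[O+]=[C-:4]\[CH:7]=[C:5]=[O:9].[CH4:1]>>O/[C:4](=[CH:7]/[CH:5]=[O:9])[CH3:1]`. We have to make C1-C4 and C5-H1, and we have to break C1-H1. C4-C7 rises to a double bond, and C5-C7 drops to a single bond, as does the bond from C4 to its oxygen. Methane hands H1 to C5, and its carbon C1 ends up bonded to C4, which keeps its oxygen. At the saddle point of this step, five of the six named atoms form a ring, and a bond that changes lies outside it. The saddle point and the minima on both sides were optimised at B3LYP-D3(BJ)/def2-SVP, and every other level we quote is a single point on those geometries.

Three questions go on the board. How high is the barrier at the level that found the saddle point? What do the two single-point levels give for this step? And how far does each of them stand from the level of the geometry?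

For what comes next, energies are given in electronic energy at B3LYP-D3(BJ)/def2-SVP in the gas phase, unless something else is named, and a barrier is counted from the separated molecules. In the calculation, the level that found the saddle point assigns the step a barrier of 36.9 kcal/mol in electronic energy above the separated molecules at B3LYP-D3(BJ)/def2-SVP in the gas phase. The first single-point calculation returns a barrier of 48.3 kcal/mol in electronic energy above the separated molecules at M06-2X/def2-TZVP//B3LYP-D3(BJ)/def2-SVP in the gas phase. The second one comes out with a barrier of 49.9 kcal/mol in electronic energy above the separated molecules at ωB97M-V/def2-TZVP//B3LYP-D3(BJ)/def2-SVP in the gas phase.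

We now write the differences beside these values, in the same order. Starting with the first single-point level, in electronic energy in the gas phase, the change from B3LYP-D3(BJ)/def2-SVP to M06-2X/def2-TZVP//B3LYP-D3(BJ)/def2-SVP raises the barrier, counted from the separated molecules, by 11.4 kcal/mol. And for the second, in electronic energy in the gas phase, the change from B3LYP-D3(BJ)/def2-SVP to ωB97M-V/def2-TZVP//B3LYP-D3(BJ)/def2-SVP raises the barrier, counted from the separated molecules, by 13.0 kcal/mol.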